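`[O:8]=[CH2:2].C=[C:5](C)[CH:1](C)[NH2:6]`

One group differs between the two structures: C1 carries a methyl group in `C=[C:5](C)[CH:1](C)[NH2:6]` and an amino group in `C=C(C)C(N)N`. The rest of each molecule is the same, and the partner in both reactions is `[CH2:2]=[O:8]`.

The group stands directly on a reacting atom. C5-C1 breaks, and C1-N6 rises to a double bond. In the same step C2-C5 forms between the partner's carbon and C5, and C2-O8 drops to a single bond, while H6 passes from N6 to O8: H6-N6 breaks and O8-H6 forms. The reacting atoms form a ring of six atoms at the transition state. One product is `C=C(C)CO` in both reactions; the other keeps C1 with its group, `[H]/N=C\C` for the methyl member and `[H]/N=C\N` for the amino member.

Two questions are open. How high is the barrier with each group? And how far has each bond come at the transition state?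

Take the barrier. Energies are given in electronic energy at ωB97M-V/def2-TZVP//B3LYP-D3(BJ)/def2-SVP in the gas phase, unless something else is named, and a barrier is counted from the complex of the two partners. In the calculation, from the methyl member to the amino member the barrier in electronic energy above the complex of the two partners at ωB97M-V/def2-TZVP//B3LYP-D3(BJ)/def2-SVP in the gas phase goes down by 8.8 kcal/mol, from 55.5 kcal/mol to 46.7 kcal/mol.

What differs at the transition state? Bond orders are Wiberg bond orders in the IAO basis, at B3LYP-D3(BJ)/def2-SVP. The bond to ask about next is C5-C1, on the carbon that carries the group. How far has it come? The share of its change in bond order that C5-C1 has made at the transition state of the methyl member, 51%, is smaller than that at the transition state of the amino member, 58%.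

At its other end stands C5, where the partner attaches. How far has C2-C5 come? The share of its change in bond order that C2-C5 has made at the transition state of the methyl member, 62%, is larger than that at the transition state of the amino member, 46%.

N6 also stands on C1, and it holds the hydrogen that travels to O8. What has happened to H6-N6 at the saddle point? The share of its change in bond order that H6-N6 has made at the transition state of the amino member, 18%, is smaller than that at the transition state of the methyl member, 26%. And on the receiving side, at O8-H6? The share of its change in bond order that O8-H6 has made at the transition state of the amino member, 16%, is smaller than that at the transition state of the methyl member, 23%.

How do the two bonds of the travelling hydrogen stand against each other? At the transition state of the methyl member, H6-N6 and O8-H6 are about equally far along, and H6-N6 and O8-H6 are about equally far along at the transition state of the amino member. How do the two carbon-carbon bonds compare with H6-N6? At the transition state of the methyl member, H6-N6 is less advanced than C5-C1, and C2-C5 is further along than H6-N6 at the transition state of the methyl member. At the transition state of the amino member, C2-C5 is further along than H6-N6, and C5-C1 is further along than H6-N6 at the transition state of the amino member.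

How evenly do the four forming and breaking bonds change? The synchronicity at the transition state of the methyl member, 0.74, is larger than that at the transition state of the amino member, 0.66. On average the four forming and breaking bonds stand at 40% of their change in bond order at the transition state of the methyl member, and on average the four forming and breaking bonds stand at 35% of their change in bond order at the transition state of the amino member. Where on the path does each transition state stand? The transition state of the methyl member is central, and the transition state of the amino member is early.

Where does each step end? By the calculation, the reaction energy in electronic energy between the minima at the two ends of the path at ωB97M-V/def2-TZVP//B3LYP-D3(BJ)/def2-SVP in the gas phase for the methyl member, -4.3 kcal/mol, is higher than that for the amino member, -17.3 kcal/mol.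

Does the barrier go along with the share of C2-C5 at the transition state?

In this pair the lower barrier in electronic energy above the complex of the two partners at ωB97M-V/def2-TZVP//B3LYP-D3(BJ)/def2-SVP in the gas phase goes with the smaller share of its change in bond order that C2-C5 has made at the transition state.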